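What sits on the atoms that are about to react, and what has to be known before any energy is worth asking for? Start with the azide `Clc1cccc([N:2]=[N+:9]=[N-:4])c1`. N2 carries the chlorophenyl ring, N9 stands in the middle of the chain, and N4 sits at its end with no substituent. Then the alkene `C/[CH:3]=[CH:7]/[N+](=O)[O-]`: C3 carries the methyl group, C7 carries the nitro group, and each of the two carbons keeps one hydrogen.

Each end of the azide can meet either carbon, so the drawing allows a fork. Two bonds form on either branch, and a five-membered ring closes. One branch is `Clc1cccc([N:2]=[N+:9]=[N-:4])c1.C/[CH:3]=[CH:7]/[N+](=O)[O-]>>C[C@H:3]1[N:2](c2cccc(Cl)c2)[N:9]=[N:4][C@@H:7]1[N+](=O)[O-]`, where N2-C3 and N4-C7 form. In that product the methyl-bearing C3 is bonded to the aryl-bearing N2, and the path goes by the name nitro-bearing carbon at terminal nitrogen. The other branch is `Clc1cccc([N:2]=[N+:9]=[N-:4])c1.C/[CH:3]=[CH:7]/[N+](=O)[O-]>>C[C@@H:3]1[N:4]=[N:9][N:2](c2cccc(Cl)c2)[C@H:7]1[N+](=O)[O-]`, where N2-C7 and N4-C3 form, and its name is nitro-bearing carbon at substituted nitrogen.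

What can be argued from the drawings alone? The forecaster reasoned that the nitro group would pull charge from the alkene and leave C3 as the electrophilic carbon. It mistook N4 for the nucleophilic end of the azide and N2 for the better acceptor, though in an azide the substituted nitrogen is the nucleophilic end and the terminal one is the better acceptor. On that premise, the forecaster thought that the pairing of N4 with C3 would control the outcome. The forecaster thought that the other branch would force N4 onto the less electrophilic C7 and set the methyl group beside the aryl ring. The forecaster expected that the path with the nitro-bearing carbon at substituted nitrogen would have the lower barrier.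

What follows is electronic energy at ωB97M-V/def2-TZVP on geometries from B3LYP-D3(BJ)/def2-SVP in the gas phase, with each barrier counted from the separated molecules, wherever nothing else is named. On the two barriers, the blind forecast that the nitro-bearing carbon at substituted nitrogen path would have the lower barrier does not hold: the barrier in electronic energy above the separated molecules at ωB97M-V/def2-TZVP//B3LYP-D3(BJ)/def2-SVP in the gas phase on the nitro-bearing carbon at terminal nitrogen path, 18.2 kcal/mol, and that on the nitro-bearing carbon at substituted nitrogen path, 19.0 kcal/mol, are about the same.

Two energies leave a further question open: what do the two saddle points look like? The terms come first: by bond order is meant the Wiberg bond order in the IAO basis, by charge the IAO charge, at B3LYP-D3(BJ)/def2-SVP. How far along the path do the saddle points stand? The transition state is early in both paths. Which of the two new bonds is the shorter on each branch? Take the branch that joins N2 to C3. N4-C7 at the transition state of the nitro-bearing carbon at terminal nitrogen path, 2.17 Å, is longer than N2-C3, 2.08 Å. Does that gap in length put one bond in front? At the transition state of the nitro-bearing carbon at terminal nitrogen path, N2-C3 and N4-C7 are about equally far along. Now the rival branch: N2-C7 at the transition state of the nitro-bearing carbon at substituted nitrogen path, 2.12 Å, is longer than N4-C3, 2.02 Å.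

Do the barriers separate the two branches at all? The size of the gap has to be looked at squarely: the barrier in electronic energy above the separated molecules at ωB97M-V/def2-TZVP//B3LYP-D3(BJ)/def2-SVP in the gas phase of the nitro-bearing carbon at substituted nitrogen path and that of the nitro-bearing carbon at terminal nitrogen path lie 0.8 kcal/mol apart, which counts as about the same. The nitro-bearing carbon at terminal nitrogen path and the nitro-bearing carbon at substituted nitrogen path lie too close to name a winner.

Where, then, do the two saddle points differ? The alkene carbons are the next place to look, and here the calculation has -0.05 e on C3 at the transition state of the nitro-bearing carbon at terminal nitrogen path and -0.13 e on C7. The rival branch has -0.08 e on C7 at the transition state of the nitro-bearing carbon at substituted nitrogen path and -0.10 e on C3. And the two ends of the azide? The two paths are about the same in the charge on N2 and the charge on N4, all at the transition state.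

What about the far end of each branch, where two different rings stand? The reaction energy in electronic energy between the separate, relaxed molecules of the two sides at ωB97M-V/def2-TZVP//B3LYP-D3(BJ)/def2-SVP in the gas phase on the nitro-bearing carbon at substituted nitrogen path, -31.2 kcal/mol, is lower than that on the nitro-bearing carbon at terminal nitrogen path, -27.8 kcal/mol.

One check remains, on the same two saddle points: the barrier in electronic energy above the separated molecules at B3LYP-D3(BJ)/def2-SVP in the gas phase on the nitro-bearing carbon at terminal nitrogen path, 12.5 kcal/mol, and that on the nitro-bearing carbon at substituted nitrogen path, 12.7 kcal/mol, are about the same.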